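`C[O:9][C@:1]1(CC2CCC2)[N:2]=[N:4]1`

On the carbon C1 of `C[O:9][C:1]1(CC2CCC2)[N:2]=[N:4]1` sit a methoxy group, attached through O9, and a methylene group joined to a cyclobutane ring. The step as drawn is `C[O:9][C@:1]1(CC2CCC2)[N:2]=[N:4]1>>C[O:9][C:1]CC1CCC1.[N:2]#[N:4]`. The step drawn here, read from left to right, is a loss of dinitrogen from a diazirine to a carbene. In the reactant C1 is a ring atom with four bonds: to O9, to the methylene carbon, to N2 and to N4. The ring is three-membered, closed by C1, N2 and N4, with a double bond drawn between the two nitrogens. N2 and N4 carry neither a substituent nor a hydrogen. Besides C1, O9 bears a methyl group. The methylene carbon bears two hydrogens and is bonded to one carbon of the cyclobutane, a four-membered ring of saturated carbons. No atom carries a formal charge on either side of the arrow. Two bonds break, C1-N2 and C1-N4, in the same step. N2-N4 is drawn double in the three-membered ring and triple in the dinitrogen on the right of the arrow. O9-C1 is drawn single on both sides. The methyl group, the methylene carbon and the cyclobutane ring are drawn the same on both sides. New on the right of the arrow are a carbon C1 bonded to just two neighbours, O9 and the methylene carbon, and a separate dinitrogen molecule that holds N2 and N4. Geometries from B3LYP-D3(BJ)/def2-SVP; on them electronic energies in the gas phase, barriers from the reactant at its lowest located minimum. The barrier of this step: 27.8 kcal/mol at B3LYP/def2-SVP; 27.9 kcal/mol at B3LYP-D3(BJ)/def2-SVP; the move, +0.1 kcal/mol. Among the 56 steps of its class computed alike the median move is -0.2 kcal/mol; between -0.9 kcal/mol and +0.7 kcal/mol lie eight of ten: this step lies inside that span. The class's median move, -0.2 kcal/mol, is small: what counts on a next step of this class computed alike is the allowance: the barrier at B3LYP/def2-SVP with the median added came within 0.9 kcal/mol of the barrier at B3LYP-D3(BJ)/def2-SVP in eight of ten or more of these steps. For this step too the sum came within the allowance: 27.6 kcal/mol, 0.3 kcal/mol from its barrier at B3LYP-D3(BJ)/def2-SVP; without the median added the miss is 0.1 kcal/mol; this step is itself among the 56 steps counted.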